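On and next to the reacting atoms of `O=c1o[cH:7][cH:2][cH:1][c:4]1C(F)(F)F.CO[C:5]#[CH:6]>>CO[C:5]1=[CH:6][C@H:7]2OC(=O)[C@:4]1(C(F)(F)F)[CH:1]=[CH:2]2` stand a trifluoromethyl group, a carbonyl carbon, a ring oxygen and a methoxy group. As drawn, from left to right, this step is a Diels-Alder reaction of a 2-pyrone with an alkyne.

What are the two molecules on the left? The pyrone is a six-membered ring of five carbons and one oxygen, with a carbonyl group on the carbon beside that oxygen. On its other side, the ring oxygen is bonded to C7, which bears a hydrogen. C7 continues through C2 and C1, each also bearing a hydrogen, to C4. C4 carries the trifluoromethyl group and is bonded to the carbonyl carbon. The alkyne has the triple bond C5-C6: C5 bears the methoxy group through its oxygen, and C6 bears a hydrogen.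

Which bonds are new on the right, and which are gone? Two bonds form, C4-C5 and C7-C6. No bond between two atoms is gone.

What becomes of the bonds along the reacting atoms? C1-C2 rises to a double bond. C4-C1 drops to a single bond, and C2-C7 drops to a single bond. C5-C6, a triple bond on the left, is a double bond on the right.

What does the product look like? It has two bridgehead atoms, C4 and C7, joined by three bridges: C1 and C2; C5 and C6; the ring oxygen and the carbonyl carbon. C4 now has four carbon neighbours: the carbon of the trifluoromethyl group, the carbonyl carbon, C1 and C5. C7 has the ring oxygen, a hydrogen, C2 and C6 as neighbours. The methoxy group on C5 stands next to C4.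

A reaction energy is the difference between the separate, relaxed molecules of the two sides; only the level of the energy changes: the geometries are those of B3LYP-D3(BJ)/def2-SVP; electronic energies in the gas phase are used throughout. The reaction energy of this step is -46.2 kcal/mol at B3LYP-D3(BJ)/def2-SVP, -48.6 kcal/mol at ωB97M-V/def2-TZVP; the shift is -2.4 kcal/mol. Within the class, over 389 counted steps, the same change of level shifts the reaction energy by -2.1 kcal/mol in the median, by -3.2 kcal/mol to -1.2 kcal/mol in eight of ten; among those counted, this step lies inside that span. Given a further step of the class, its reaction energy at B3LYP-D3(BJ)/def2-SVP less 2.1 kcal/mol stands for the one at ωB97M-V/def2-TZVP, usually to within 1.1 kcal/mol (how far the span above reaches from its median); the margin tells how well the one level can stand in for the other in this class, not how accurate either is. On this step: -46.2 kcal/mol less 2.1 kcal/mol gives -48.3 kcal/mol; the value computed at ωB97M-V/def2-TZVP is -48.6 kcal/mol, a gap of 0.3 kcal/mol, inside the margin.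

How often such an estimate holds was counted on some computed cases of the class; for further cases it may hold less often.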